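What sits on the reacting atoms of `C[C:8]#[N+:2][N-:3][C:4](c1cccnc1)=[O:7]>>C[c:8]1[n:2][n:3][c:4](-c2cccnc2)[o:7]1`? On the left, C8 carries a methyl group, and its other bond is the triple bond to N2. C4 carries a pyridine ring, attached through a ring carbon that lies two bonds from the ring nitrogen. C4 also holds O7 as a carbonyl oxygen, and its third neighbour is N3. N2 and N3 carry no substituent of their own: N2 is bonded to C8 and N3, and N3 to N2 and C4. The formal charges are plus on N2 and minus on N3.

The step drawn here, read from left to right, is a ring closure of an N-acyl nitrile imine to a 1,3,4-oxadiazole.

Which atoms are brought together? Read along the reactant, the chain runs C8, N2, N3, C4, O7. The methyl group stands at the C8 end, and the pyridine ring stands on the atom next to the O7 end. C8 and O7 are the two ends of this chain, so a bond between them closes a ring.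

What ring is it? The ring of the product has five members: two carbons, two nitrogens and one oxygen. Its two carbons bear the substituents, and its oxygen lies between them.

Which bonds change? One new bond forms, C8-O7. Three others change their order as drawn. C8-N2 drops from a triple bond to a double bond. N3-C4 rises to a double bond. C4-O7 drops to a single bond. The bond between the two nitrogens is drawn single on both sides.

What becomes of the formal charges? The product is drawn with none: the plus on N2 and the minus on N3 are gone from the structure on the right. O7 now has two bonded neighbours, C4 and C8, and C8 has three, the methyl carbon, N2 and O7.

What stays in place? In the product the methyl group still stands on C8 and the pyridine ring still stands on C4, and these two ring carbons flank O7.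

Counted from the minimum at the reactant end of the path, the energies are electronic, at B3LYP-D3(BJ)/def2-SVP in the gas phase; how far a bond has come is measured by the share made of its change in Wiberg bond order from end to end of the path.

6.8 kcal/mol is the barrier, -31.6 kcal/mol the reaction energy.

The saddle point in numbers: C8-O7 2.31 Å (bond order 0.21).

At the saddle point the forming bond has come 16% of its way; its class, 97 steps computed alike, has a median of 16%, with eight of ten from 15% to 17%: this step lies at that median.

Halved at the median of their reaction energies, -31.8 kcal/mol, these steps show a median of 16% at the saddle points of the more downhill half and of 16% in the other half: within a point of each other: in this class the two halves do not part; this step is of the less downhill half.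

Taken class by class, 154 classes computed alike: the classes' saddle points lie at a median of 26% in the third with the most downhill median reaction energies (-108.0 kcal/mol to -35.0 kcal/mol), 39% in the middle third, 51% in the third at the uphill end (-10.0 kcal/mol to +38.3 kcal/mol); this step's class, at -31.8 kcal/mol, belongs to the middle third; for related steps textbooks know this direction, the more downhill the earlier the saddle point, as the Hammond postulate.

In this step's class the bonds have come within one point of the class's median in eight of ten or more of the steps: so much to allow for on a next step of the class. B3LYP-D3(BJ)/def2-SVP puts this step's reaction energy too high: on the same geometries ωB97M-V/def2-TZVP gives -39.6 kcal/mol. At ωB97M-V/def2-TZVP the median reaction energy for this step's class would be about -41 kcal/mol in place of -31.8 kcal/mol.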